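`C[C:4]1=[CH:1][C@@H:9](C2OCCO2)[O:5]1`

O5-C9 has to break, and it is the one bond in the drawing that is lost. O5-C4 rises to a double bond. C1-C9 rises to a double bond as well. C4-C1 drops to a single bond. No bond forms between atoms that were unconnected.

The reaction as drawn is `C[C:4]1=[CH:1][C@@H:9](C2OCCO2)[O:5]1>>C[C:4](/[CH:1]=[CH:9]\C1OCCO1)=[O:5]`. On the left stands a four-membered ring of one oxygen and three carbons. A five-membered ring with two oxygens hangs on it. C4 carries the methyl group and holds the ring double bond to C1. C9 carries one hydrogen and the five-membered ring, and O5 bridges C9 and C4. On the right, O5 sits on C4 alone as a carbonyl oxygen, and C1 and C9 are joined in the chain by the new double bond. The five-membered ring stands apart from the bonds that change.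

As drawn, from left to right, this step is a four-electron ring opening of a 2H-oxete.

What stays open is how the energy runs along the path and where on it the saddle point lies. Throughout, energies are given in electronic energy at B3LYP-D3(BJ)/def2-SVP in the gas phase, unless something else is named, and a barrier is counted from the minimum at the reactant end of the path. In what comes, by bond order is meant the Wiberg bond order in the IAO basis, by charge the IAO charge. Near the start of the stretch in which the bonds change, how long is O5-C9, and what does the energy stand at? At 7% of the stretch of the path in which the bonds change the electronic energy at B3LYP-D3(BJ)/def2-SVP in the gas phase is 9.2 kcal/mol above the minimum at the reactant end of the path, with O5-C9 at 1.64 Å (bond order 0.84).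

How many stages does the path from the four-membered ring to the open chain pass through? The path has a single stage.

Where on that path does the transition state lie? The transition state comes at 56% of the stretch of the path in which the bonds change. Judged by how far the bond changes have come, the transition state is central.

How high does the saddle point stand above the four-membered ring? In the calculation the step has a barrier in electronic energy above the minimum at the reactant end of the path at B3LYP-D3(BJ)/def2-SVP in the gas phase that comes to 27.3 kcal/mol. Beside it stands a barrier in electronic energy above the minimum at the reactant end of the path at ωB97M-V/def2-TZVP//B3LYP-D3(BJ)/def2-SVP in the gas phase that comes to 30.1 kcal/mol.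

How far has O5-C9 come at this saddle point? O5-C9 reaches half of its change at 56% of the stretch of the path in which the bonds change. Now take O5-C9 at that same place on the path, for its length and its bond order. At 56% of the stretch of the path in which the bonds change the electronic energy at B3LYP-D3(BJ)/def2-SVP in the gas phase is 27.3 kcal/mol above the minimum at the reactant end of the path, with O5-C9 at 2.00 Å (bond order 0.48). The point at 56% of that stretch is not the path's end: its energy stands 51.8 kcal/mol above the minimum at the product end of the path. The step comes with a reaction energy in electronic energy between the minima at the two ends of the path at B3LYP-D3(BJ)/def2-SVP in the gas phase that comes to -24.5 kcal/mol.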